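The drawing first: `C[C:3](=[C:9]=N)[CH2:1][C:6](N)=O>>[H]/N=[C:9](/[C:6](N)=O)[C:3](C)=[CH2:1]`. On the left, C6 is the carbon of the amide group, bonded to an oxygen and a nitrogen, and its third bond goes to the methylene C1. C1 is bonded to C3, which bears a methyl group and is double-bonded to C9, and C9 is double-bonded in turn to a nitrogen. On the right, C6 is bonded to C9, C9 carries a nitrogen with its hydrogen, and C3 keeps its methyl group and now has C1 as a methylene end. Read off the two sides, C6-C9 forms and C6-C1 breaks. C3-C1 rises to a double bond and C9-C3 drops to a single bond.

The forecaster pictured C6 as a migrating group that moves from one end of the C1, C3, C9 unit to the other. The forecaster reasoned that a bridged shift would be symmetric in its bonding pattern. C6 should then be partly bonded to C1 and C9 at once. The forecaster concluded that the transition state would be central. It expected C6-C1 to break and C6-C9 to form in concert, neither one leading, through a single stage with no intermediate. The forecaster thought that the carbonyl group should assist the shift. The cleavage of a carbon-carbon bond would still have to be paid for, and the forecaster judged the barrier from these two things.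

Terms first: energies are given in electronic energy at B3LYP-D3(BJ)/def2-SVP in the gas phase, unless something else is named, and a barrier is counted from the minimum at the reactant end of the path. The bond orders are of Wiberg's kind, in the IAO basis.

Where does the transition state lie? The transition state lies at 44% of the stretch of the path in which the bonds change. And how far have the bond changes come there? The blind forecast that the transition state would be central holds: judged by how far the bond changes have come at the transition state, 48% on average (under 40% early, over 60% late), the transition state is central; the per cent of the stretch says where it lies on the way, which is another measure.

What do C6-C9 and C6-C1 show near the middle of the stretch? 51% into the stretch of the path in which the bonds change, the electronic energy at B3LYP-D3(BJ)/def2-SVP in the gas phase stands at 81.7 kcal/mol above the minimum at the reactant end of the path; C6-C9 is 1.91 Å long (bond order 0.49), C6-C1 is 2.11 Å long (0.31).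

In what sequence do these two bonds change? The blind forecast that the two bonds would change together along the path has the numbers leaning against it: the bond orders put the breaking of C6-C1 ahead of the forming of C6-C9, though not by enough on every measure for a firm call.

How many stages does the path have? The forecast that the path would run in one stage holds: the path runs in one stage.

How high is the pass? The calculation gives an 86.3 kcal/mol barrier in electronic energy above the minimum at the reactant end of the path at ωB97M-V/def2-TZVP//B3LYP-D3(BJ)/def2-SVP in the gas phase. Beside it stands an 84.4 kcal/mol barrier in electronic energy above the minimum at the reactant end of the path at B3LYP-D3(BJ)/def2-SVP in the gas phase. The blind forecast of 35.0 kcal/mol for the barrier in electronic energy above the minimum at the reactant end of the path at B3LYP-D3(BJ)/def2-SVP in the gas phase lies 49.4 kcal/mol under the calculated value.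

And what remains of C6-C1, with C6-C9 beside it? 97% into the stretch of the path in which the bonds change, the electronic energy at B3LYP-D3(BJ)/def2-SVP in the gas phase stands at 30.5 kcal/mol above the minimum at the reactant end of the path; C6-C9 is 1.59 Å long (bond order 0.85), C6-C1 is 2.53 Å long (0.05).

The point at 97% of that stretch is not the path's end: its energy stands 38.9 kcal/mol above the minimum at the product end of the path. The whole step comes out with a reaction energy of -8.4 kcal/mol in electronic energy between the minima at the two ends of the path at B3LYP-D3(BJ)/def2-SVP in the gas phase.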